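Which bonds have to be made and broken, atom by atom, in this reaction: `O=c1o[cH:8][cH:3][cH:7][c:2]1C(F)(F)F.CC(C)(C)[C:5]#[CH:4]>>CC(C)(C)[C:5]1=[CH:4][C@@:2]2(C(F)(F)F)C(=O)O[C@@H:8]1[CH:3]=[CH:7]2`? The step drawn here, read from left to right, is a Diels-Alder reaction of a 2-pyrone with an alkyne. Start with the two molecules. The pyrone `O=c1o[cH:8][cH:3][cH:7][c:2]1C(F)(F)F` is a six-membered ring of one oxygen and five carbons: the carbonyl carbon, then C2, C7, C3 and C8, with C8 bonded back to the ring oxygen. C2 stands next to the carbonyl carbon and carries the trifluoromethyl group. C7, C3 and C8 each carry a hydrogen. The alkyne `[CH:4]#[C:5]C(C)(C)C` has C4 as its terminal carbon, with one hydrogen, and C5 as the carbon that carries the tert-butyl group. What has to be made? Two bonds form, C2-C4 and C8-C5. Which end of the alkyne goes where? The hydrogen-bearing C4 joins the carbon with the trifluoromethyl group, and the tert-butyl-bearing C5 joins the carbon on the ring oxygen. And what has to be broken? No bond breaks in this step. C2-C7 drops to a single bond, C3-C8 drops to a single bond, C7-C3 rises to a double bond, and the triple bond C4-C5 becomes a double bond. In the product, C2, C4, C5, C8, C3 and C7 make a six-membered carbon ring, and the carbonyl carbon and the ring oxygen span C2 and C8 as a lactone bridge. Every barrier is taken from the separated molecules; the structures are the gas-phase ones throughout, and a solvent model is laid on them in single-point calculations; the barriers told here are electronic energies, all at B3LYP-D3(BJ)/def2-SVP. In the gas phase this step's barrier is 18.2 kcal/mol; in a conductor-like polarizable continuum model of acetonitrile it is 19.9 kcal/mol: a change of +1.7 kcal/mol. Among the steps counted for the class, 389 in all, the median shift of the barrier is +1.3 kcal/mol; eight of ten lie between +0.4 kcal/mol and +2.2 kcal/mol; this step belongs to those counted and lies within that span. As for a further step of this class, the class's rule gives that step's barrier in the conductor-like model of acetonitrile as the one in the gas phase plus 1.3 kcal/mol, the margin being 0.9 kcal/mol, the farthest that the span runs from its median; the margin tells how well the one medium's barrier can stand in for the other's, nothing on the continuum model's accuracy; the margin of this class is larger than half of its median shift (0.9 kcal/mol against 1.3 kcal/mol): in eight of ten counted steps the barrier shifts the same way, by +0.4 kcal/mol at one end and +2.2 kcal/mol at the other. For the step at hand, 18.2 kcal/mol plus 1.3 kcal/mol gives 19.5 kcal/mol; computed in the conductor-like model of acetonitrile, the barrier is 19.9 kcal/mol, a distance of 0.4 kcal/mol, inside the margin; with nothing added the gap would be 1.7 kcal/mol.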